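Start with the drawing: `CC[C@@H:9]([CH2:5]C(=O)C(F)(F)F)[O:4][C:6](SC)=[S:7]>>CC/[CH:9]=[CH:5]/C(=O)C(F)(F)F.CS[C:6](=[O:4])[SH:7]`. C9 carries O4, and O4 is joined to C6, which bears the double-bonded sulfur S7 and a methylthio group. C5 sits next to C9 and carries H5. In this step H5-S7 forms, and H5-C5 and C9-O4 break. C5-C9 rises to a double bond, O4-C6 rises to a double bond and C6-S7 drops to a single bond. The reacting atoms form a ring of six atoms at the transition state.

The one change sits on C5, an atom that loses a bond. One member carries a trifluoroacetyl group there, `CC[C@@H](CC(=O)C(F)(F)F)OC(=S)SC`, and the other a trifluoromethyl group, `CC[C@H](CC(F)(F)F)OC(=S)SC`.

The forecaster reasoned that S7 would pull H5 away as a proton and leave carbanion-like character on C5. The forecaster argued that a group able to hold negative charge on C5 should lower the barrier. It reasoned that the ketone of the trifluoroacetyl group would acidify H5 strongly and spread the charge onto its oxygen. The forecaster expected the forming double bond to be conjugated with that carbonyl. The trifluoromethyl group should acidify H5 only by its weaker inductive pull, and it should give the forming double bond no such conjugation. The forecaster expected the trifluoroacetyl member to have the lower barrier, and it guessed a size for the gap.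

Here the level is ωB97M-V/def2-TZVP//B3LYP-D3(BJ)/def2-SVP in the gas phase, energies are told in electronic energy and a barrier is measured from the reactant at its lowest located minimum, save where something else is named. The blind forecast that the trifluoroacetyl member would have the lower barrier holds: the barrier in electronic energy above the reactant at its lowest located minimum at ωB97M-V/def2-TZVP//B3LYP-D3(BJ)/def2-SVP in the gas phase for the trifluoroacetyl member, 36.6 kcal/mol, is lower than that for the trifluoromethyl member, 42.0 kcal/mol. As for the size of the gap, the blind forecast of 5.0 kcal/mol for the gap by which the trifluoroacetyl member would lie below the other, both barriers taken in electronic energy above the reactant at its lowest located minimum at ωB97M-V/def2-TZVP//B3LYP-D3(BJ)/def2-SVP in the gas phase, came out 0.4 kcal/mol too small, which counts as a hit. Side by side in the calculation, the barrier in electronic energy above the reactant at its lowest located minimum at ωB97M-V/def2-TZVP//B3LYP-D3(BJ)/def2-SVP in the gas phase of the trifluoroacetyl member lies 5.4 kcal/mol below that of the trifluoromethyl member.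

Now the transition states, one bond at a time. The group stands on C5. The bond to look at next is H5-C5, the one that C5 gives up. H5-C5 at the transition state of the trifluoromethyl member, 1.29 Å, is shorter than that bond at the transition state of the trifluoroacetyl member, 1.36 Å. On the sulfur side of the ring, H5-S7 at the transition state of the trifluoromethyl member, 1.72 Å, is longer than that bond at the transition state of the trifluoroacetyl member, 1.65 Å. At the oxygen end, C9-O4 at the transition state of the trifluoromethyl member, 2.10 Å, is longer than that bond at the transition state of the trifluoroacetyl member, 1.94 Å.

By bond order is meant the Wiberg bond order in the IAO basis, at B3LYP-D3(BJ)/def2-SVP. How far have the bonds come overall? The mean share of their change in bond order that the three forming and breaking bonds have made at the transition state of the trifluoromethyl member, 51%, and that at the transition state of the trifluoroacetyl member, 52%, are about the same. Inside each member the bonds can be compared with one another. At the transition state of the trifluoromethyl member, H5-C5 is less advanced than C9-O4, and at the transition state of the trifluoromethyl member, H5-C5 and H5-S7 are about equally far along. At the transition state of the trifluoroacetyl member, H5-C5 and H5-S7 are about equally far along, and C9-O4 and H5-C5 are about equally far along at the transition state of the trifluoroacetyl member.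

How evenly do the bonds change? The synchronicity at the transition state of the trifluoroacetyl member, 0.96, is larger than that at the transition state of the trifluoromethyl member, 0.83. As for the place of the saddle point on the path, the transition state is central in both members. Now the two sides of the reaction: the reaction energy in electronic energy between the separate, relaxed molecules of the two sides at ωB97M-V/def2-TZVP//B3LYP-D3(BJ)/def2-SVP in the gas phase for the trifluoromethyl member, 14.3 kcal/mol, is higher than that for the trifluoroacetyl member, 10.3 kcal/mol.

Does the H5-C5 distance at the transition state go along with the barrier here?

In this pair the lower barrier in electronic energy above the reactant at its lowest located minimum at ωB97M-V/def2-TZVP//B3LYP-D3(BJ)/def2-SVP in the gas phase goes with the longer H5-C5 distance at the transition state.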